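The bonds to be made and changed are marked by the atom labels in `CC(=O)[N-:7][N+:5](C)=[CH2:9].C=CC[CH:3]=[CH2:1]>>C=CC[C@H:3]1[CH2:9][N:5](C)[N:7](C(C)=O)[CH2:1]1`.

The step drawn here, read from left to right, is a 1,3-dipolar cycloaddition of an azomethine imine to an alkene.

C9-C3 forms, and N7-C1 forms. C9-N5 drops to a single bond, and C3-C1 drops to a single bond. The azomethine imine is `[CH2:9]=[N+:5](C)[N-:7]C(C)=O`, and its reacting chain runs C9, N5, N7. C9 is a methylene end, doubly bonded to N5. N5 carries a methyl group and the formal positive charge, while N7 carries an acetyl group and the formal negative charge. The alkene is `C=CC[CH:3]=[CH2:1]`, a five-carbon chain with a double bond at each end. Its reacting double bond joins C1, a methylene end, to C3, which bears the allyl group. The product is `C=CC[C@H:3]1[CH2:9][N:5](C)[N:7](C(C)=O)[CH2:1]1`, with a five-membered ring of three carbons and two nitrogens, in the order C3, C9, N5, N7, C1. Neither nitrogen of the product has a formal charge. C3 is a stereocentre there, drawn as a single configuration.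

The zero of every barrier is the separated molecules; one level serves throughout, B3LYP-D3(BJ)/def2-SVP, and the energies are electronic; nothing was optimised in a solvent model: the gas-phase geometries are kept, and the energy in such a model is computed on them as they are.

This step has a barrier of 7.5 kcal/mol in the gas phase and one of 8.4 kcal/mol in a conductor-like polarizable continuum model of toluene: the change of medium shifts the barrier by +0.9 kcal/mol.

In the class as counted, 222 steps, eight of ten shifts lie from +0.8 kcal/mol to +2.6 kcal/mol, around a median of +1.6 kcal/mol; this step is one of the counted; it lies within that span.

Turning to a further step of this class, the barrier in the gas phase plus 1.6 kcal/mol serves as the estimate of the one in the conductor-like model of toluene, plus or minus 1.0 kcal/mol, the farthest that the span runs from its median; the margin tells how well the one medium's barrier can stand in for the other's, nothing on the continuum model's accuracy; more than half of the median shift is margin here (1.0 kcal/mol of 1.6 kcal/mol): the direction carries to a further step, the size much less so.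

For the step at hand, 7.5 kcal/mol plus 1.6 kcal/mol gives 9.1 kcal/mol, beside 8.4 kcal/mol computed in the conductor-like model of toluene, so that 0.7 kcal/mol lies between the two, inside the margin; without the 1.6 kcal/mol of the rule the gap is 0.9 kcal/mol.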